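Take the rings first. Case A, `s1c2ccc(cc2[n:4][c:2]1[NH:1][C:8]([c:6]1[o:5]c(C)c[c:7]1C)=[O:3])-c1cccc(C(N)=O)c1`, joins a furan to a benzothiazole through an amide, and a benzene ring bearing a primary amide hangs from the benzothiazole by a single bond. Case B, `c1cc(-c2o[c:10]([n:14]n2)[NH:13][C:12](=[O:16])[CH2:15]CCC)cc2CCCCc12`, has an oxadiazole with a tetrahydronaphthalene unit on one ring carbon and an amide nitrogen on the other, and a straight butyl chain runs from the carbonyl carbon.

In each the step is a turn about the carbon-nitrogen bond of an N-aryl amide. Here is what you can read off alike: N1 and N13 each hold a hydrogen, a carbonyl carbon and a ring carbon, and that ring carbon stands beside a ring nitrogen, N4 for C2 and N14 for C10. Here is what differs: C8 carries the furan carbon C6, which is bonded to the ring oxygen O5, whereas C12 carries the chain carbon C15. The ring on nitrogen differs too, with sulfur beside C2 and oxygen beside C10.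

Energies and structures come from OrbMol v2 (a neural network potential). Start with case A. Which groups stand beside the carbonyl oxygen? The side of O3 of case A is held by C2 in the form it leaves and by H1 in the form it reaches. Where do they go at the top? At the transition state C2 and H1 of case A straddle the carbonyl plane and lean toward O3. How far does the hydrogen swing? In the form it leaves the dihedral angle O3-C8-N1-H1 of case A is about 180°, at the transition state 74°, in the form it reaches about 15°. And the ring carbon? The torsion O3-C8-N1-C2 of case A reads -65° at the saddle, against about 0° in the form it leaves and about -145° in the form it reaches. What does the axis do? In the form it leaves C8-N1 of case A is 1.37 Å, at the saddle point 1.45 Å, in the form it reaches 1.39 Å. Does nitrogen keep its geometry? The sum of the three bond angles at N1 of case A is 360° in the form it leaves, about 350° in the transition structure and 357° in the form it reaches. What about the other bond at the carbonyl carbon? At the saddle point C8-C6 of case A comes to 1.44 Å; it is 1.46 Å in the form it leaves and 1.47 Å in the form it reaches. And the furan oxygen? The contact H1···O5 of case A is 2.2 Å in the form it leaves, 3.3 Å at the transition state and 3.8 Å in the form it reaches. Does the furan stay put? A turn about C6-C8 of case A comes with the motion. The tilt about C6-C8, counted from flat, of case A moves from about 0° through about 0° in the transition state to about 35°. And the benzothiazole? The twist about N1-C2 (zero when flat) of case A goes from about 0° in the form it leaves to about 25° at the transition state and to about 5° in the form it reaches.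

The measure is gas-phase electronic energy, from the first minimum. You pay a climb of 17.1 kcal/mol to the saddle point for case A. Each barrier comes from one starting conformer only. Where does the path end? The second minimum of case A sits 8.2 kcal/mol above the first, which leaves a barrier of 8.9 kcal/mol for the way back of case A. The potential stands in for ωB97M-V in def2-TZVPD.

Now turn to the chain compound. Which groups trade places? In the form it leaves C10 of case B stands on the side of O16, and in the form it reaches H13 does. At the transition state both groups on N13 of case B lean toward O16, one on each face of the carbonyl plane. The dihedral angle O16-C12-N13-H13 of case B moves from about 170° through 68° at the saddle to about 10°. At the saddle point the torsion angle O16-C12-N13-C10 of case B comes to -59°; it is about 10° in the form it leaves and about -175° in the form it reaches. And the axis? C12-N13 of case B is 1.39 Å in the form it leaves, 1.47 Å at the transition state and 1.39 Å in the form it reaches. The angle sum at N13 of case B reads about 340° at the saddle, against 358° in the form it leaves and 360° in the form it reaches. C12-C15 of case B reads 1.50 Å at the saddle point, against 1.52 Å in the form it leaves and 1.51 Å in the form it reaches. Do the neighbours join in? C15-C12 of case B turns as well on the way. A turn about N13-C10 of case B comes with the motion. The departure from flat about N13-C10 of case B reads about 40° in the transition structure, against about 25° in the form it leaves and about 50° in the form it reaches. What is the bill? The computation gives an 11.8 kcal/mol barrier for case B. And the end point? End minus start of case B comes to 0.8 kcal/mol, and the two count as level.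

A single saddle point was found in each molecule, and more may exist. Now set the climbs side by side. From case B to case A the barrier goes up by 5.3 kcal/mol. Look back at the drawings: a furan against a butyl chain on the carbonyl, a benzothiazole against an oxadiazole on nitrogen. These are different molecules, so a gap in barrier need not come from the axis alone.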